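Start with the bonds that have to be broken and made in `C[C:7]1=[C:5](c2ccccc2)[C@@H:4]2CC[C@H:3]1[C:9]2=[O:6]>>C[C:7]1=[CH:3]CC[CH:4]=[C:5]1c1ccccc1.[C-:9]#[O+:6]`: C4-C9 and C3-C9 break. As drawn, from left to right, this step is a cheletropic loss of carbon monoxide from a cyclic ketone to a diene. And what has to be made? No bond forms between atoms that start apart; the other changes you see are changes of bond order. What is the reactant, then? It is a bicyclic ketone. Its six-membered carbon ring runs from C3 through C7, C5 and C4, and two methylene groups close the way back to C3. C9, the carbonyl carbon, is a one-carbon bridge joining C3 and C4 across that ring, and it carries O6. What sits at the reacting atoms? C3 and C4 each carry one hydrogen. C7, the ring neighbour of C3, bears a methyl group, and C5, the ring neighbour of C4, bears a phenyl group. Now read the drawing across the arrow. C4-C5 rises to a double bond. C7-C3 rises to a double bond as well. C5-C7, the double bond of the ketone, drops to a single bond and links those two double bonds in the diene. And what becomes of C9 and O6? They stand alone as carbon monoxide, drawn with a triple bond, a negative charge on C9 and a positive charge on O6, where the ketone has a double bond between them.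

The zero of every barrier is the reactant at its lowest located minimum; every structure stays as optimised in the gas phase; a solvent model changes the energy alone; one level serves throughout, B3LYP-D3(BJ)/def2-SVP, and the energies are electronic. This step's barrier is 36.6 kcal/mol in the gas phase and 37.8 kcal/mol in a conductor-like polarizable continuum model of toluene: the change of medium shifts the barrier by +1.2 kcal/mol. With 453 steps of this class counted, eight of ten shifts lie from +0.6 kcal/mol to +1.4 kcal/mol, around a median of +1.1 kcal/mol; this step is one of the counted; it lies within that span. Turning to a further step of this class, the barrier in the conductor-like model of toluene is estimated as the one in the gas phase plus 1.1 kcal/mol, the margin being 0.5 kcal/mol, the farthest that the span runs from its median; such a margin leaves the continuum model's own error aside. Worked through for this step, 36.6 kcal/mol plus 1.1 kcal/mol equals 37.7 kcal/mol; in the conductor-like model of toluene the calculation finds 37.8 kcal/mol, a distance of 0.1 kcal/mol, inside the margin; had nothing been added, 1.2 kcal/mol would lie between the two.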